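`CC[C@:8]1(CC#N)[CH2:5][C:4](=O)[O:3]1>>CC[C:8](CC#N)=[O:3].O=[C:4]=[CH2:5]`

`CC[C@@:8]1(c2cc(F)cc(F)c2)[CH2:5][C:4](=O)[O:3]1>>CC[C:8](c1cc(F)cc(F)c1)=[O:3].O=[C:4]=[CH2:5]`

Each of the two reactions drawn here, read from left to right, is a [2+2] cycloreversion of a beta-lactone to a ketene and a carbonyl compound.

Same in both: a four-membered ring, the beta-lactone, with an ethyl group on its quaternary carbon. Walking round the ring from that carbon: C8, then the methylene C5, then the carbonyl carbon C4, then the ring oxygen O3, which closes back onto C8. C4 also carries the exocyclic oxygen.

Two bonds break, the same two in both reactions: C5-C8 and O3-C4. They lie on opposite sides of the ring, which leaves two fragments of two ring atoms each, C8 with O3 and C5 with C4. C8-O3 rises to a double bond, and that is the carbonyl of the ketone. C5-C4 rises to a double bond, and with the exocyclic oxygen on C4 that is the ketene. Both pairs were bonded already in the ring, so the drawing shows no new connection between atoms.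

The ketene is the same small molecule in both reactions. The other product is a ketone that keeps the ethyl group and the varied group on C8.

The one changed group is that second carbon substituent, and it sits directly on a reacting atom, C8, which is lost from C5. In the cyanomethyl member it is a methylene carrying a cyano group, with the cyano group one carbon away from C8. In the 3,5-difluorophenyl member it is a benzene ring bonded to C8 through a ring carbon, with a fluorine on each of the two meta positions.

The barriers are given at B3LYP-D3(BJ)/def2-SVP, in the gas phase, all of them; gaps of 1.0 kcal/mol or less are left uncalled; one set of geometries, from B3LYP-D3(BJ)/def2-SVP, serves both kinds of energy, and the harmonic frequencies come from there too; the two barriers have the same kind of zero: the reactant at its lowest located minimum; a free energy here means 298.15 K and an ideal gas at 1 atm for every molecule.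

The cyanomethyl member comes to a barrier of 54.2 kcal/mol in electronic energy, the 3,5-difluorophenyl member to one of 49.1 kcal/mol; between the two lies a gap of 5.1 kcal/mol, the 3,5-difluorophenyl member being the lower.

In free energy one finds a barrier of 50.7 kcal/mol for the cyanomethyl member and of 46.0 kcal/mol for the 3,5-difluorophenyl member, a gap of 4.7 kcal/mol with the 3,5-difluorophenyl member as the lower.

From electronic energy to free energy the cyanomethyl member's barrier moves by -3.5 kcal/mol and the 3,5-difluorophenyl member's by -3.1 kcal/mol; with its sign, as the 3,5-difluorophenyl member's barrier less the cyanomethyl member's, the gap reads -5.1 kcal/mol and then -4.7 kcal/mol: a move of 0.4 kcal/mol.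

Across 170 counted pairs of 138 reactions in this class, 3.4 kcal/mol is the median size of a barrier's move and 0.5 kcal/mol that of a gap's; eight of ten gaps move by 0.8 kcal/mol or less; among the 129 pairs with a called gap in electronic energy the order is the same in free energy for 115, the other way round for none and too close to call for 14; the count takes in this pair too.

Turning to a further pair of the class, the gap in free energy is estimated as the gap in electronic energy, plus or minus 0.8 kcal/mol in eight cases of ten; a single barrier is another matter: its median move, 3.4 kcal/mol, is at least twice the gap's, 0.5 kcal/mol; what is counted is what the change of the kind of energy does to a pair's gap, not the error of the harmonic treatment.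

This pair's gap moves by 0.4 kcal/mol, within the allowance of 0.8 kcal/mol; and the order stands: the lower barrier is the 3,5-difluorophenyl member's in electronic energy and in free energy.

How often such an estimate holds was counted on some computed cases of the class; for further cases it may hold less often.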